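What bonds change in the step `C[C@H:7](C(F)(F)F)/[CH:9]=[CH:6]\[CH:8]=[CH2:1]>>C/[C:7](C(F)(F)F)=[CH:9]\[CH:6]=[CH:8]/[CH3:1]`, and what barrier does that step have?

The bond to be made is H7-C1 and the bond to be broken is H7-C7. As drawn, from left to right, this step is a [1,5]-sigmatropic hydrogen shift.

The reactant `[CH2:1]=[CH:8]/[CH:6]=[CH:9]\[C@H:7](C)C(F)(F)F` is an open-chain conjugated diene whose reacting chain has five carbons, in the order C7, C9, C6, C8, C1. C7 is a saturated stereocentre and bears H7, a methyl group, a trifluoromethyl group and C9. C9 and C6 share a double bond drawn cis, with C7 and C8 on the same side of it. C8 and C1 share the second double bond, and C1 is a methylene end with two hydrogens. C9, C6 and C8 bear one hydrogen each. H7 passes from C7, at one end of the chain, to C1, at the other end. The drawn molecules hold no ring, and no carbon-carbon bond is made or lost outright. C7-C9 rises to a double bond, and C6-C8 rises to a double bond. C9-C6 drops to a single bond, and C8-C1 drops to a single bond.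

The product `[CH3:1]/[CH:8]=[CH:6]\[CH:9]=[C:7](/C)C(F)(F)F` is a conjugated diene with a new cis double bond at C6-C8 and a new double bond at C7-C9. C1 is now a methyl group that holds the former H7. C7 has lost its stereocentre and bears the methyl and trifluoromethyl groups, its methyl group drawn on the same side of C7-C9 as C6.

On geometries from B3LYP-D3(BJ)/def2-SVP throughout: electronic energies in the gas phase, with barriers from the reactant at its lowest located minimum. 38.5 kcal/mol at B3LYP/def2-SVP, 36.6 kcal/mol at B3LYP-D3(BJ)/def2-SVP: this step's barrier moves by -1.9 kcal/mol between the two. The 502 steps of its class computed alike show -1.2 kcal/mol in the median for that change, eight of ten between -2.9 kcal/mol and +0.6 kcal/mol: this step lies inside that span. What to allow for on a next step of this class computed alike: 1.8 kcal/mol around the barrier at B3LYP/def2-SVP with the class's median added, as in eight of ten or more of these steps. Tried on this step: 37.3 kcal/mol expected, 36.6 kcal/mol found at B3LYP-D3(BJ)/def2-SVP: off by 0.7 kcal/mol, inside the allowance.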